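Six reacting atoms make up the ring at the saddle point in which the bonds change, and the reaction as drawn carries their labels: `C[C:7](=[CH2:8])[C:9](F)=[CH2:4].CCC[CH:1]=[O:6]>>CCC[C@@H:1]1[CH2:8][C:7](C)=[C:9](F)[CH2:4][O:6]1`. What has to be known before any energy means something? The first thing is what kind of step this is. The step drawn here, read from left to right, is a hetero-Diels-Alder reaction of a diene with a heterodienophile.

Next, which atom carries what? In the diene `[CH2:8]=[C:7](C)[C:9](=[CH2:4])F`, C7 bears the methyl group and C9 bears the fluorine. In the partner `CCC[CH:1]=[O:6]`, C1 bears the propyl group and is doubly bonded to O6. Which bonds must change on the way to `CCC[C@@H:1]1[CH2:8][C:7](C)=[C:9](F)[CH2:4][O:6]1`? Two bonds form: C8-C1 and C4-O6. C1-O6 drops to a single bond, C8-C7 drops to a single bond, C9-C4 drops to a single bond, and C7-C9 rises to a double bond. The saddle point of this path is endo, with propyl as the reference group.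

Where do the structures come from? The saddle point and the minima on both sides were optimised at B3LYP-D3(BJ)/def2-SVP in gas phase, and each other level here is a single point on those geometries. A barrier belongs to a level, and a sceptic asks two things of this one saddle point. What height does each level give? How far does each other level stand from the level of the geometry?

One convention comes ahead of the numbers: energies are given in electronic energy at B3LYP-D3(BJ)/def2-SVP in the gas phase and a barrier is counted from the separated molecules, unless something else is named. Start with the level that found the structures, where the calculation arrives at a barrier that comes to 23.4 kcal/mol in electronic energy above the separated molecules at B3LYP-D3(BJ)/def2-SVP in the gas phase. What does the first single point give? It yields a barrier that comes to 29.8 kcal/mol in electronic energy above the separated molecules at B3LYP/6-31G(d)//B3LYP-D3(BJ)/def2-SVP in the gas phase. And the second? Here the calculation has a barrier that comes to 27.8 kcal/mol in electronic energy above the separated molecules at ωB97X-D/6-311+G(d,p)//B3LYP-D3(BJ)/def2-SVP in the gas phase.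

What of the two ends of the step, apart from the saddle point? The level of the geometry brings a -26.1 kcal/mol reaction energy in electronic energy between the separate, relaxed molecules of the two sides at B3LYP-D3(BJ)/def2-SVP in the gas phase. The first single point brings a -20.5 kcal/mol reaction energy in electronic energy between the separate, relaxed molecules of the two sides at B3LYP/6-31G(d)//B3LYP-D3(BJ)/def2-SVP in the gas phase. The second brings a -26.1 kcal/mol reaction energy in electronic energy between the separate, relaxed molecules of the two sides at ωB97X-D/6-311+G(d,p)//B3LYP-D3(BJ)/def2-SVP in the gas phase.

That leaves the distance between levels, taken in the same order. In electronic energy in the gas phase, the change from B3LYP-D3(BJ)/def2-SVP to B3LYP/6-31G(d)//B3LYP-D3(BJ)/def2-SVP raises the barrier, counted from the separated molecules, by 6.4 kcal/mol. For the remaining level, in electronic energy in the gas phase, the change from B3LYP-D3(BJ)/def2-SVP to ωB97X-D/6-311+G(d,p)//B3LYP-D3(BJ)/def2-SVP raises the barrier, counted from the separated molecules, by 4.4 kcal/mol.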